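The reactant `C/[C:3](N)=[N:9]/[CH2:7][NH:6]C` is an amidine whose imine nitrogen N9 carries a methylene group, C7. The amidine carbon C3 bears a methyl group and an amino group and is double-bonded to N9. On its other side C7 holds the methylamino nitrogen N6, which has one hydrogen and one methyl group. In the product `C[C:3](N)([N:9]=[CH2:7])[NH:6]C` the methylamino group is bonded to C3, and C7 is left as a terminal methylene carbon that is double-bonded to N9. The whole change is `C/[C:3](N)=[N:9]/[CH2:7][NH:6]C>>C[C:3](N)([N:9]=[CH2:7])[NH:6]C`.

Read off the drawings, the bond N6-C3 forms and the bond C7-N6 breaks. The bond C3-N9 drops to a single bond, and the bond C7-N9 rises to a double bond. The methylamino group therefore moves from C7 to C3 across N9. The reacting atoms C3, N9, C7 and N6 form a ring of four atoms at the transition state.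

Three things are open. How high is the barrier of such a shift? Where in the course of the bond changes does the top of the path lie? And do the new bond and the old bond of N6 change together or one after the other?

Two conventions are needed for what comes next. For the bonds, by bond order is meant the Wiberg bond order in the IAO basis, by charge the IAO charge. For the energies, energies are given in electronic energy at B3LYP-D3(BJ)/def2-SVP in the gas phase, unless something else is named, and a barrier is counted from the minimum at the reactant end of the path.

The path is followed from the reactant end, and the thing to watch is N6, which sits between the carbon that it leaves and the carbon that it goes to. The quantities to read are its two distances, to C3 and to C7, and the bond orders that belong to them. In the calculation, at 23% of the stretch of the path in which the bonds change the electronic energy at B3LYP-D3(BJ)/def2-SVP in the gas phase is 59.8 kcal/mol above the minimum at the reactant end of the path, with N6-C3 at 1.95 Å (bond order 0.33), C7-N6 at 1.55 Å (0.90).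

The next thing to look for is the top of the path. As computed, the transition state lies at 54% of the stretch of the path in which the bonds change. The climb to it is a 70.1 kcal/mol barrier in electronic energy above the minimum at the reactant end of the path at B3LYP-D3(BJ)/def2-SVP in the gas phase. A single-point energy on the same geometries gives a 67.8 kcal/mol barrier in electronic energy above the minimum at the reactant end of the path at ωB97M-V/def2-TZVP//B3LYP-D3(BJ)/def2-SVP in the gas phase.

Beyond the top the same two contacts of N6 are read again, now near the product end of the stretch, where the question is what remains between N6 and C7. There, at 98% of the stretch of the path in which the bonds change the electronic energy at B3LYP-D3(BJ)/def2-SVP in the gas phase is 41.1 kcal/mol above the minimum at the reactant end of the path, with N6-C3 at 1.55 Å (bond order 0.91), C7-N6 at 2.29 Å (0.07).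

The question of the sequence remains, and the course of the bond orders over the whole stretch settles it. Along the path N6-C3 changes before C7-N6.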